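Which bonds form and which break? `[H]/[N:9]=[C:3](\N)C[NH:8][CH2:6][OH:11]>>N[CH:3](C[NH:8][CH:6]=[O:11])[NH2:9]` I start here, with the first reaction. I read the left side. It is one open chain. At one end C3 carries a double bond to N9, an amino group and a methylene group. That is an amidine end. The methylene group leads to N8, a secondary amine nitrogen. N8 is bonded to C6. C6 carries H6 and the hydroxyl group, O11 with H11 on it. Now the changes. C3-H6 forms. N9-H11 forms. C6-H6 breaks. O11-H11 breaks. That makes two bonds formed and two broken, and every one of them is a bond to a hydrogen atom. Two hydrogens leave the hydroxymethyl end and arrive at the amidine end. H6 goes from carbon to carbon. H11 goes from oxygen to nitrogen. The drawn bond orders move along. C6-O11 rises to a double bond. C3-N9 drops to a single bond. What is there at the end? C6 is now a formyl carbon on N8: a formamide end. C3 is now a saturated carbon with the former H6, two amino groups and the methylene group. The imine is gone, the alcohol is gone. At the transition state six of the seven named atoms form a ring. I trace it: H6, C3, N9, H11, O11, C6. N8 is the labelled atom left outside.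

And which bonds change in the next case? `C=[C:15]=[C:7](C)[C:5](C)(N)[O:4]O>>C=[C:15]([O:4]O)/[C:7](C)=[C:5](\C)N` This is the second reaction. The left side is an allene. A terminal methylene carbon is double-bonded to C15, and C15 is double-bonded to C7. C7 carries a methyl group and C5. C5 is a saturated carbon with a methyl group, an amino group and O4. O4 is the inner oxygen of a hydroperoxy group. The changes: C15-O4 forms. C5-O4 breaks. One bond forms, one breaks, and both are carbon-oxygen bonds. The hydroperoxy group keeps its own oxygen-oxygen bond and its hydrogen; it moves whole from C5 to C15. C15-C7 drops to a single bond. C7-C5 rises to a double bond. The end: a conjugated diene. The terminal double bond stays on C15, which now bears the hydroperoxy group. C5 has become an alkene carbon with its methyl and amino groups: an enamine end. The allene is gone. The reacting atoms form a ring of four atoms at the transition state: C15, C7, C5, O4.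

I put the two drawings side by side. Alike: each is a single open chain that rearranges into an isomer of itself. Each carries nitrogen and oxygen. In each, a double bond is given up at one place and a new one is drawn at another. In each, the changing atoms close a ring at the transition state. Not alike: the ring counts six atoms in the first reaction and four in the second. The first reaction hands over two hydrogens, the second hands over an oxygen with its group attached. The first reaction ends with a carbonyl group, the second keeps its peroxide. The count of bonds formed and broken differs too, four against two. Much differs, then. One point I pin down: in the first reaction a hydrogen is among the atoms whose bonds form or break, in the second reaction none is; both start from one molecule and end as one.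

How high is each barrier, and in which kind of energy? I need the convention first. The level is ωB97M-V/def2-TZVP on geometries from B3LYP-D3(BJ)/def2-SVP in the gas phase throughout; each barrier is counted from the minimum at the reactant end of the path. The frequencies at B3LYP-D3(BJ)/def2-SVP give the zero-point and thermal terms; the temperature is 298.15 K. The barrier of the first reaction, kind by kind, in kcal/mol: 43.3 (electronic energy), 39.7 (with zero-point energy), 39.1 (enthalpy), 40.8 (free energy, harmonic, 1 atm), 40.5 (free energy, low modes after Grimme, 1 M). For the second reaction, in kcal/mol: 41.9 in electronic energy, 40.2 with zero-point energy, 40.1 as an enthalpy, 40.8 as a free energy (harmonic, 1 atm), 40.5 as a free energy (low modes after Grimme, 1 M).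

What does zero-point energy do to each? In the calculation, zero-point energy shifts the first reaction's barrier by -3.6 kcal/mol and the second reaction's by -1.7 kcal/mol; 1.9 kcal/mol lies between the two steps, and the lower one is the first reaction's. And the step from enthalpy to free energy? Here going from enthalpy to free energy (harmonic, 1 atm) moves the first reaction's barrier by +1.7 kcal/mol and the second reaction's by +0.7 kcal/mol: the first reaction's step is the higher by 1.0 kcal/mol. Next come the zero-point steps of each kind of reaction. The first reaction's zero-point step, -3.6 kcal/mol, lies between the first and the last tenth of the 2,900 computed reactions from one molecule with a hydrogen among the atoms whose bonds form or break: median -3.7 kcal/mol, first and last tenth -5.5 kcal/mol and -2.6 kcal/mol. Among the 4,051 computed reactions from one molecule with no hydrogen among the atoms whose bonds form or break the zero-point step has a median of -1.8 kcal/mol and its first and last tenth at -3.3 kcal/mol and -0.8 kcal/mol: the second reaction's, -1.7 kcal/mol, lies between these two tenths. What of the change of standard state? Moving the standard state from 1 atm to 1 M leaves both free-energy barriers as they are: in each reaction one species goes in and one saddle point comes out. Which barrier stands where at the two ends of the ladder? Computed end to end, in electronic energy the first reaction's barrier is the higher by 1.4 kcal/mol; in free energy (low modes after Grimme, 1 M) the two are equal: the gap has closed. As in 81 of 100 pairs of this kind, the reaction with a hydrogen among the atoms whose bonds form or break has the lower zero-point step.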